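What is the barrier of the step `FC(F)(F)[C:4]([CH:2]=[CH2:1])=[CH2:8].CNC(=O)[CH:7]=[CH2:3]>>CNC(=O)[C@H:7]1[CH2:1][CH:2]=[C:4](C(F)(F)F)[CH2:8][CH2:3]1`, and which number does that word stand for?

In `[CH2:1]=[CH:2][C:4](=[CH2:8])C(F)(F)F` the trifluoromethyl group sits on C4, which also carries the methylene end C8 and is bonded to C2; the other end of the diene is the methylene C1. In `[CH2:3]=[CH:7]C(=O)NC` the methylcarbamoyl group sits on C7, and C3 is a bare methylene end. C1-C7 and C8-C3 form, which closes a six-membered carbon ring. C2-C4 rises to a double bond. C1-C2 drops to a single bond, C4-C8 drops to a single bond and C7-C3 drops to a single bond.

The step drawn here, read from left to right, is a Diels-Alder reaction.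

The forecaster reasoned that the amide would be a moderate acceptor, because its nitrogen lone pair would dampen the carbonyl's pull on the alkene. The forecaster thought that the trifluoromethyl group would lower the diene's donor ability. The pairing should then be poorly matched, and the forecaster expected a barrier slightly raised by both effects. The forecaster reasoned that turning two pi bonds into two sigma bonds would make the step strongly exothermic, and it expected the trifluoromethyl group on the new ring alkene to alter this only slightly.

A number needs a convention: the level is ωB97M-V/def2-TZVP//B3LYP-D3(BJ)/def2-SVP in the gas phase and the energies are given in electronic energy, unless something else is named; a barrier is counted from the separated molecules. The calculation gives the saddle point a barrier in electronic energy above the separated molecules at ωB97M-V/def2-TZVP//B3LYP-D3(BJ)/def2-SVP in the gas phase that comes to 16.1 kcal/mol. The blind forecast of 22.5 kcal/mol for the barrier in electronic energy above the separated molecules at ωB97M-V/def2-TZVP//B3LYP-D3(BJ)/def2-SVP in the gas phase came out 6.4 kcal/mol too high.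

Other kinds of energy describe the same saddle point. Zero-point energy comes in first, with a barrier in electronic energy with zero-point energy above the separated molecules at ωB97M-V/def2-TZVP//B3LYP-D3(BJ)/def2-SVP in the gas phase that comes to 17.8 kcal/mol. Going from electronic energy to electronic energy with zero-point energy at B3LYP-D3(BJ)/def2-SVP in the gas phase raises the barrier, counted from the separated molecules, by 1.7 kcal/mol.

The next quantity, the heat of activation at constant pressure, adds to the zero-point energy the thermal energy of vibration, rotation and translation and the pressure-volume term.

Enthalpy then gives a barrier in enthalpy above the separated molecules at ωB97M-V/def2-TZVP//B3LYP-D3(BJ)/def2-SVP in the gas phase that comes to 17.0 kcal/mol. Going from electronic energy to enthalpy at B3LYP-D3(BJ)/def2-SVP in the gas phase moves the barrier, counted from the separated molecules, by 0.9 kcal/mol, which counts as about the same.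

Free energy in the harmonic treatment gives a barrier in free energy (harmonic, 1 atm) above the separated molecules at ωB97M-V/def2-TZVP//B3LYP-D3(BJ)/def2-SVP in the gas phase that comes to 30.8 kcal/mol. Going from electronic energy to free energy (harmonic, 1 atm) at B3LYP-D3(BJ)/def2-SVP in the gas phase raises the barrier, counted from the separated molecules, by 14.7 kcal/mol. The treatment of the low modes comes next, with a barrier in free energy (low modes after Grimme, 1 atm) above the separated molecules at ωB97M-V/def2-TZVP//B3LYP-D3(BJ)/def2-SVP in the gas phase that comes to 31.8 kcal/mol. The change of standard state appears in a barrier in free energy (harmonic, 1 M) above the separated molecules at ωB97M-V/def2-TZVP//B3LYP-D3(BJ)/def2-SVP in the gas phase that comes to 28.9 kcal/mol for the harmonic treatment and in a barrier in free energy (low modes after Grimme, 1 M) above the separated molecules at ωB97M-V/def2-TZVP//B3LYP-D3(BJ)/def2-SVP in the gas phase that comes to 29.9 kcal/mol for the low modes.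

Where the step leads is the remaining question. Its path ends with a reaction energy of -39.0 kcal/mol in electronic energy between the minima at the two ends of the path at ωB97M-V/def2-TZVP//B3LYP-D3(BJ)/def2-SVP in the gas phase. The same two ends show a reaction energy of -36.9 kcal/mol in electronic energy between the minima at the two ends of the path at B3LYP-D3(BJ)/def2-SVP in the gas phase. The two sides, taken apart, show a reaction energy of -50.7 kcal/mol in electronic energy between the separate, relaxed molecules of the two sides at ωB97M-V/def2-TZVP//B3LYP-D3(BJ)/def2-SVP in the gas phase. The blind forecast of -40.0 kcal/mol for the reaction energy in electronic energy between the separate, relaxed molecules of the two sides at ωB97M-V/def2-TZVP//B3LYP-D3(BJ)/def2-SVP in the gas phase came out 10.7 kcal/mol too high.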